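The diene `CC(=O)O/[CH:7]=[CH:9]\[CH:1]=[CH2:3]` carries an acetoxy group on C7, one end of its four-carbon chain, while the other end, C3, is an unsubstituted methylene. Between them stand C9 and C1, each bearing a hydrogen. The partner `O=C1OC[CH:4]=[CH:8]1` is a five-membered lactone whose ring double bond joins C4 and C8. C8 is bonded to the lactone carbonyl carbon, and C4 to the ring methylene next to the ring oxygen. In the product `CC(=O)O[C@@H:7]1[CH:9]=[CH:1][CH2:3][C@H:8]2C(=O)OC[C@@H:4]12` the methylene end has joined the carbon beside the carbonyl group, and the acetoxy-bearing carbon has joined C4. Two bonds therefore form, C3-C8 and C7-C4. C3-C1 drops to a single bond, as do C9-C7 and C8-C4, and C1-C9 rises to a double bond. The product holds a cyclohexene fused to the lactone along C8-C4, with three stereocentres, at C7, C8 and C4. At the saddle point the reacting atoms form a ring of six atoms, and the approach is endo. The geometries of this saddle point and of the minima on both sides were optimised at B3LYP-D3(BJ)/def2-SVP in the gas phase, and every other level enters as a single point on those geometries.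

How high is the barrier at the level of the geometries, and what does each other level make of the same step? How many kilocalories per mole lie between one level and another? A convention comes first: barriers are counted from the separated molecules; unless something else is named they are given in electronic energy, in the gas phase, at B3LYP-D3(BJ)/def2-SVP. For the climb to the endo saddle point the calculation gives a barrier of 15.5 kcal/mol in electronic energy above the separated molecules at B3LYP-D3(BJ)/def2-SVP in the gas phase. The single points at the next level yield a barrier of 27.3 kcal/mol in electronic energy above the separated molecules at B3LYP/6-31G(d)//B3LYP-D3(BJ)/def2-SVP in the gas phase. At the third level the same step has a barrier of 24.2 kcal/mol in electronic energy above the separated molecules at ωB97X-D/def2-TZVP//B3LYP-D3(BJ)/def2-SVP in the gas phase.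

The energy of the whole step is the next question. The geometries' own level finds a reaction energy of -42.5 kcal/mol in electronic energy between the separate, relaxed molecules of the two sides at B3LYP-D3(BJ)/def2-SVP in the gas phase. The second level returns a reaction energy of -32.8 kcal/mol in electronic energy between the separate, relaxed molecules of the two sides at B3LYP/6-31G(d)//B3LYP-D3(BJ)/def2-SVP in the gas phase. The third level has a reaction energy of -41.8 kcal/mol in electronic energy between the separate, relaxed molecules of the two sides at ωB97X-D/def2-TZVP//B3LYP-D3(BJ)/def2-SVP in the gas phase.

The shifts of the barrier against the geometries' own level come in the same order. Going from B3LYP-D3(BJ)/def2-SVP to B3LYP/6-31G(d)//B3LYP-D3(BJ)/def2-SVP, in electronic energy in the gas phase, raises the barrier, counted from the separated molecules, by 11.8 kcal/mol. Going from B3LYP-D3(BJ)/def2-SVP to ωB97X-D/def2-TZVP//B3LYP-D3(BJ)/def2-SVP, in electronic energy in the gas phase, raises the barrier, counted from the separated molecules, by 8.7 kcal/mol.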